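`[BH3-:5][NH3+:8].C[C:1](C)=[N:9]c1cccc(F)c1`

H8-N9 and H5-C1 have to form, and H8-N8 and B5-H5 have to break, in the step `[BH3-:5][NH3+:8].C[C:1](C)=[N:9]c1cccc(F)c1>>[BH2:5][NH2:8].C[CH:1](C)[NH:9]c1cccc(F)c1`. The step drawn here, read from left to right, is a transfer of two hydrogens from an amine borane to an imine.

On the left, the amine borane has three hydrogens on N8 and three on B5, with a formal positive charge on N8 and a formal negative charge on B5. H8 is one of the three on N8, and H5 is one of the three on B5. The imine has two methyl groups on C1 and a fluorinated benzene ring on N9, and C1 and N9 are joined by a double bond. On the right, the former H5 is bonded to C1 and the former H8 to N9, and C1-N9 drops to a single bond. Two atoms of the amine borane have each given up one hydrogen, and the drawn formal charges are gone. Both moving atoms are hydrogens, and each goes from the amine borane to the imine.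

N8 and B5 give up H8 and H5, and N9 and C1 take them up. Two conventions cover the numbers along the way. What follows is electronic energy at B3LYP-D3(BJ)/def2-SVP in the gas phase wherever nothing else is named, with each barrier counted from the complex of the two partners. Bond orders are Wiberg bond orders in the IAO basis.

Where do H8 and H5 stand partway up the climb, counted from N8 and B5 and from N9 and C1? 24% into the stretch of the path in which the bonds change, the electronic energy at B3LYP-D3(BJ)/def2-SVP in the gas phase stands at 15.3 kcal/mol above the complex of the two partners; H8-N9 is 1.54 Å long (bond order 0.20), H5-C1 is 1.74 Å long (0.14), H8-N8 is 1.08 Å long (0.69), B5-H5 is 1.24 Å long (0.80).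

The next stop is the transition state. Where does it lie on the path? The transition state comes at 35% of the stretch of the path in which the bonds change. The four forming and breaking bonds have made 39% of their change in bond order at the transition state, on average: by that measure (under 40% early, over 60% late) it is early; where it lies on the way, in per cent of the stretch, is another measure. Along the path the bonds change in one stage.

The height of that point is the next thing to ask about. How high does the step climb? In the calculation, the step has a 19.4 kcal/mol barrier in electronic energy above the complex of the two partners at B3LYP-D3(BJ)/def2-SVP in the gas phase. Beside it stands a 23.8 kcal/mol barrier in electronic energy above the complex of the two partners at ωB97M-V/def2-TZVP//B3LYP-D3(BJ)/def2-SVP in the gas phase.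

Two bonds have to break, H8-N8 and B5-H5, and two have to form, H8-N9 and H5-C1. How do these four stand on the far side of the transition state? 77% into the stretch of the path in which the bonds change, the electronic energy at B3LYP-D3(BJ)/def2-SVP in the gas phase stands at 4.2 kcal/mol below the complex of the two partners; H8-N9 is 1.02 Å long (bond order 0.85), H5-C1 is 1.12 Å long (0.81), H8-N8 is 2.00 Å long (0.05), B5-H5 is 1.74 Å long (0.12). At 77% of that stretch the path is not yet at its end: the energy there lies 17.0 kcal/mol above the minimum at the product end of the path. For the step as drawn, the calculation gives a reaction energy in electronic energy between the minima at the two ends of the path at B3LYP-D3(BJ)/def2-SVP in the gas phase that comes to -21.2 kcal/mol.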